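Student: Which bonds have to be made and broken in `[H]/N=[C:9](/C(N)=O)[C:7](=[O:5])[NH:8]C>>[O+:5]#[C-:7].[H]/N=[C:9](/C(N)=O)[NH:8]C`, and how high is the barrier of this step?

Tutor: N8-C9 has to be made, while C7-C9 and N8-C7 have to be broken. This step is classed by the bonds that change in it: a carbon-nitrogen bond forms, a carbon-carbon bond breaks, a carbon-nitrogen bond breaks and a carbon-oxygen double bond becomes a triple bond; the other members are steps that start from one molecule, taken from a public data set and computed anew, that share this pattern. Membership goes by the changing bonds and by which of them share an atom, not by what else the molecule bears; the largest member has 10 non-hydrogen atoms. The reactant is one open-chain molecule with nine non-hydrogen atoms, and C7 and C9 are directly bonded in it. C9 has three partners: a doubly bonded imine nitrogen that bears a hydrogen, the carbonyl carbon of a primary amide group, and C7. C7 is a carbonyl carbon as well, double-bonded to O5 and single-bonded to N8. Together, C7, O5 and N8 make up a secondary amide group. N8 bears one hydrogen and a methyl group, and in the reactant it has no bond to C9. Two products come from this one molecule. C7 and O5 form carbon monoxide, drawn with a triple bond between them, a positive formal charge on O5 and a negative formal charge on C7. In the other product, C9 bears N8 where it bore C7, and N8 bears C9 where it bore C7. At the saddle point, C7, C9 and N8 form a three-membered ring of the reacting atoms, with O5 outside it.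

The two barriers told here count from the minimum at the reactant end of the path; in this class one molecule passes through the saddle point; all at B3LYP-D3(BJ)/def2-SVP in the gas phase, the geometries and harmonic frequencies too. Zero-point energy is what a molecule's vibrations keep at absolute zero; a barrier takes in its change from starting point to saddle point. In electronic energy the barrier is 74.9 kcal/mol, with zero-point energy 71.6 kcal/mol: this step's correction comes to -3.3 kcal/mol. Over 61 counted steps of the class: a median correction of -3.0 kcal/mol, -3.6 kcal/mol to -2.3 kcal/mol for four in five; this step's correction lies inside that range. A margin of 0.7 kcal/mol around the electronic barrier less 3.0 kcal/mol took in at least four in five of these steps: keep it for a further step. Here: 74.9 kcal/mol less 3.0 kcal/mol leaves 71.9 kcal/mol, against 71.6 kcal/mol computed: 0.3 kcal/mol apart, inside the margin.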